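In `C1COC([C@@H:9]2[CH:2]=[CH:3][CH:7]=[CH:8]2)O1` the reacting carbon C9 is a saturated ring atom of a five-membered carbocycle. It carries the hydrogen H9 and, as its other substituent, a five-membered acetal ring with two oxygen atoms. On either side of C9 stand the ring carbons C2 and C8, each the end of a double bond as drawn: C2 is doubly bonded to C3, and C7 to C8, while C3-C7 is the single bond between the two double bonds. In the product `C1COC([C:9]2=[CH:2][CH:3]=[CH:7][CH2:8]2)O1` the former H9 stands on C8, the neighbour of the carbon it started from. Reading the two drawings against each other gives the list of changes. The bond H9-C9 breaks and the bond H9-C8 forms. C9-C2 rises to a double bond and C3-C7 rises to a double bond. C2-C3 drops to a single bond and C7-C8 drops to a single bond. The acetal ring keeps all its bonds; it now sits on an unsaturated carbon at one end of the diene, and the saturated ring position has passed to C8. The whole reaction is `C1COC([C@@H:9]2[CH:2]=[CH:3][CH:7]=[CH:8]2)O1>>C1COC([C:9]2=[CH:2][CH:3]=[CH:7][CH2:8]2)O1`.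

How high is the saddle point over which H9 passes from C9 to C8, and how does the product compare in energy with the starting isomer? How does each number depend on the level chosen? For what comes next, energies are given in electronic energy at B3LYP-D3(BJ)/def2-SVP in the gas phase, unless something else is named, and a barrier is counted from the reactant at its lowest located minimum. The saddle point and the minima on both sides were optimised at B3LYP-D3(BJ)/def2-SVP, and the other two levels are single points on those structures. For the isomerisation itself the geometry's own level yields a reaction energy of -1.8 kcal/mol in electronic energy between the separate, relaxed molecules of the two sides at B3LYP-D3(BJ)/def2-SVP in the gas phase. The first of the other levels returns a reaction energy of -1.0 kcal/mol in electronic energy between the separate, relaxed molecules of the two sides at M06-2X/6-31G(d)//B3LYP-D3(BJ)/def2-SVP in the gas phase. With the remaining level the computed value is a reaction energy of -1.4 kcal/mol in electronic energy between the separate, relaxed molecules of the two sides at ωB97X-D/6-311+G(d,p)//B3LYP-D3(BJ)/def2-SVP in the gas phase. As for the height of the saddle point, keeping the structures of the saddle point and of the minima on both sides as B3LYP-D3(BJ)/def2-SVP gave them, the barrier in electronic energy above the reactant at its lowest located minimum in the gas phase is 26.4 kcal/mol at B3LYP-D3(BJ)/def2-SVP, 27.5 kcal/mol at M06-2X/6-31G(d) and 27.3 kcal/mol at ωB97X-D/6-311+G(d,p). Set against the geometry's own level, going from B3LYP-D3(BJ)/def2-SVP to M06-2X/6-31G(d)//B3LYP-D3(BJ)/def2-SVP, in electronic energy in the gas phase, raises the barrier, counted from the reactant at its lowest located minimum, by 1.1 kcal/mol. For the last level, going from B3LYP-D3(BJ)/def2-SVP to ωB97X-D/6-311+G(d,p)//B3LYP-D3(BJ)/def2-SVP, in electronic energy in the gas phase, moves the barrier, counted from the reactant at its lowest located minimum, by 0.8 kcal/mol, which counts as about the same.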